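How high is the barrier when this rhodium hydride turns its alkene into an alkyl? The step is drawn here: `[RhH:1]<-1(<-[C-]#[O+])(<-[C-]#[O+])(<-[CH:4](c2cc(C(=O)O)c3cnn(c3n2)Cc2ccncc2)=[CH2:2]1)<-[P](C)(C)C>>[Rh:1](<-[C-]#[O+])(<-[P](C)(C)C)([C@H:4]([CH3:2])c1nc2c(c(c1)C(O)=O)cnn2Cc1ccncc1)<-[C-]#[O+]`. The change drawn is an insertion of an alkene into a rhodium-hydrogen bond that gives the branched alkyl. Rh1 carries H1 and holds the alkene C4-C2 side-on, and C4 bears a fused heteroaryl group with an acid and a pyridylmethyl arm. The ligands of Rh1 at the start include trimethylphosphine and two carbon monoxide ligands. OrbMol v2 (a neural network potential) yielded both energies and geometries. In the drawing C2-H1 forms while Rh1-H1 and Rh1-C2 break. The alkene starts turned across the bond from Rh1 to H1 and must line up on the way. Forms with the ligands rearranged were not computed.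

A blind forecast, given the structures, the kind of step and a remark on the starting form but no number, began at the metal: Rh1 was read as a saturated hydride holding the alkene side-on that would end as an electron-deficient alkyl. The forecaster reasoned that the carbon monoxide ligands pulled electron density from the metal and made H1 less hydridic, while the trimethylphosphine, a strong donor, partly offset this and kept the hold on the alkene fairly strong. The alkene, it judged, had to turn first to lie parallel to Rh1-H1, giving up some of the electron density returned by the metal, and that cost counted toward the barrier. H1 was then pictured sliding onto C2 while C4 stayed on the metal. The electron-poor fused heteroaryl group, with a ring nitrogen beside C4, seemed to stabilise growing carbon-metal bonding at C4 much as a benzylic position would, though crowding at the secondary carbon took back part of the gain, and a modest barrier was the conclusion. The end point gained a strong carbon-metal bond and a new carbon-hydrogen bond but lost the metal-hydrogen bond and the hold on the alkene, which pointed to mild exothermicity. Hydride migration of this sort was taken to pass an early, compact saddle point, with Rh1-H1 stretched only slightly and C2-H1 still long.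

OrbMol v2 approximates ωB97M-V/def2-TZVPD, and a small network trained at that level on similar steps corrected the electronic energies. Zero-point energy is not part of the electronic energies, and a hydrogen moves in this step. Barriers count from the first minimum, as gas-phase electronic energy. The calculation yields an activation barrier of 11.0 kcal/mol. The barrier is that of a single initial conformer. The guess of 11.5 kcal/mol for the barrier was 0.5 kcal/mol too high. The profile also holds a return barrier of 17.9 kcal/mol. The step ends 6.9 kcal/mol below its start. For end minus start the forecast came to -5.0 kcal/mol, 1.9 kcal/mol too high.

The distances follow the migrating hydrogen first. Before the step Rh1-H1 is 1.56 Å, at the saddle point 1.62 Å. The guess for Rh1-H1 at the saddle, 1.66 Å, lay 0.04 Å too long. C2-H1 passes from 1.58 Å at the saddle to 1.09 Å after the step. The forecast of 1.72 Å for C2-H1 at the transition state lay 0.14 Å too long. The carbon framework and its contacts with the metal complete the picture. C4-C2 runs from 1.39 Å before the step to 1.41 Å in the transition structure and to 1.54 Å after the step. Rh1-C2 is 2.29 Å at the saddle point, and Rh1-C4 comes to 2.24 Å at the transition state. The angle C4-Rh1-H1 measures 79° in the transition state, and the angle Rh1-H1-C2 measures 91° at the saddle.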